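The forecaster thought first of the azide chain on the carbonyl carbon in `O=[C:3]([N:4]=[N+:9]=[N-:6])[C:2]1(c2ccccc2Cl)CC1>>[N:6]#[N:9].O=[C:3]=[N:4][C:2]1(c2ccccc2Cl)CC1`. The step drawn here, read from left to right, is a Curtius rearrangement.

The drawn change can be read atom by atom. C3 is the carbonyl carbon, and it carries the oxygen, the ring carbon C2 and the azide chain through N4. That chain runs from N4 through N9 to N6, with a positive formal charge on N9 and a negative one on N6. C2 also carries a benzene ring with a chlorine beside the point of attachment. The saturated ring of the reactant has three carbon atoms. Two bonds must break, C2-C3 and N4-N9, and one must form, C2-N4. C3-N4 rises to a double bond and N9-N6 to a triple bond, and N9 and N6 depart as dinitrogen. In the isocyanate, C2 is bonded to N4 in place of C3.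

The forecaster reasoned that the quaternary ring carbon C2 would migrate readily. It argued that the bent bonds of the small ring would make this carbon electron-rich. The forecaster assumed that the aryl ring on C2 would add further donation. It reasoned that the carbonyl oxygen would help at N4 as the bonding there reorganised. The forecaster judged that breaking a carbon-carbon bond would be the main cost of the step. A migrating group this good should ease that cost. For the saddle point the forecaster pictured C2 bridging the C3-N4 edge. There N4-N9 should be clearly stretched but still present, and C2-N4 should be partly formed. The forecaster concluded that bond breaking and bond forming would have come equally far, and that the transition state would be central.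

The calculation can now speak, beginning with the energies. Energies are given in electronic energy at ωB97M-V/def2-TZVP//B3LYP-D3(BJ)/def2-SVP in the gas phase, unless something else is named, and a barrier is counted from the minimum at the reactant end of the path. The step as a whole carries a reaction energy in electronic energy between the minima at the two ends of the path at ωB97M-V/def2-TZVP//B3LYP-D3(BJ)/def2-SVP in the gas phase that comes to -52.1 kcal/mol. Between the two ends of the path stands a 31.0 kcal/mol barrier in electronic energy above the minimum at the reactant end of the path at ωB97M-V/def2-TZVP//B3LYP-D3(BJ)/def2-SVP in the gas phase. The blind forecast of 27.0 kcal/mol for the barrier in electronic energy above the minimum at the reactant end of the path at ωB97M-V/def2-TZVP//B3LYP-D3(BJ)/def2-SVP in the gas phase was 4.0 kcal/mol too low.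

Next comes the form of the path. The path runs in one stage. The saddle point on it can be taken bond by bond, beginning with the link between the two azide nitrogens. The path opens with N4-N9 at 1.24 Å at the reactant end of the path, and the saddle point has N4-N9 at 1.77 Å at the transition state. The forecast of 1.75 Å for N4-N9 was 0.02 Å too short, which counts as a hit.

The migrating carbon and its new partner come next. The path ends with C2-N4 at 1.43 Å at the product end of the path and passes through C2-N4 at 2.17 Å at the transition state. The forecast of 1.95 Å for C2-N4 was 0.22 Å too short. The remaining bond of the three shows C2-C3 at 1.50 Å at the reactant end of the path and C2-C3 at 1.59 Å at the transition state.

Bond orders and charges offer a second view of the saddle point, and the bond orders are of Wiberg's kind, in the IAO basis and the charges are IAO charges, at B3LYP-D3(BJ)/def2-SVP. The transition state carries a bond order of 0.16 for C2-N4 at the transition state, a bond order of 0.76 for C2-C3 and a bond order of 0.51 for N4-N9. The same structure shows a bond order of 1.44 for C3-N4 and a bond order of 2.86 for N9-N6. At the central azide nitrogen, the path opens with a charge of 0.36 e on N9 at the reactant end of the path and comes to a charge of 0.15 e on N9 at the transition state. The nitrogen that stays with the carbonyl carbon has a charge of -0.33 e on N4 at the reactant end of the path and then a charge of -0.25 e on N4 at the transition state.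

These orders can also be set against the full change that each bond makes between the two ends of the path. N4-N9 has made 65% of its change in bond order. C2-C3 has made 23% of its change in bond order. C2-N4 has made 15% of its change in bond order. N4-N9 is further along than C2-N4 at the transition state, and at the transition state, N4-N9 is further along than C2-C3. The forecast that bond breaking and bond forming would have come equally far does not hold: breaking is ahead. The three forming and breaking bonds have made 34% of their change in bond order on average at the transition state. The blind forecast that the transition state would be central does not hold: this is an early transition state.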